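`CC[N+:5](=[CH2:3])[O-:9].NC(=O)[CH:6]=[CH2:2]>>CC[N:5]1[CH2:3][CH2:2][C@H:6](C(N)=O)[O:9]1`

`C=CC[N+:5](=[CH2:3])[O-:9].NC(=O)[CH:6]=[CH2:2]>>C=CC[N:5]1[CH2:3][CH2:2][C@@H:6](C(N)=O)[O:9]1`

The pair shown is made of two reactions of a single class: from left to right as drawn, a 1,3-dipolar cycloaddition of a nitrone to an alkene each time.

The single change between the two reactions is the group on N5: an ethyl group in the ethyl member, an allyl group in the allyl member. The left-hand side of each reaction holds two separate molecules. One is a nitrone, with the double bond C3-N5, a positive formal charge on N5 and a negative formal charge on O9; the other is an alkene, with the double bond C2-C6 and the carbamoyl group on C6. The right-hand side of each reaction holds one molecule, a five-membered ring of N5, C3, C2, C6 and O9 that carries no formal charges. Two bonds form in both members: C3-C2 joins the methylene end of the nitrone to the methylene end of the alkene, and O9-C6 joins the nitrone oxygen to the substituted alkene carbon. No bond is lost in the drawing: C3-N5 drops to a single bond, and C2-C6 drops to a single bond. The changed group stands directly on N5 on both sides of each reaction, so it sits on an atom whose bonds change. The double bond of the allyl group lies further off, separated from N5 by one carbon atom.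

For both members the reaction energy is taken between the separate, relaxed molecules of the two sides, right-hand side less left-hand side; the four reaction energies are electronic energies, computed for the gas phase; the four numbers rest on the structures optimised at B3LYP-D3(BJ)/def2-SVP; lower means further towards the negative; at 1.0 kcal/mol or less apart, two reaction energies are too close to call.

The ethyl member's reaction energy at B3LYP-D3(BJ)/def2-SVP amounts to -34.3 kcal/mol, the allyl member's to -36.0 kcal/mol; the difference comes to 1.7 kcal/mol, and the lower value belongs to the allyl member.

The reaction energies at B3LYP-D3(BJ)/def2-TZVP are -26.9 kcal/mol (the ethyl member) and -28.1 kcal/mol (the allyl member), so that the allyl member lies 1.2 kcal/mol lower.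

The difference, the allyl member's reaction energy less the ethyl member's, is itself a reaction energy: that of a formal exchange, the allyl member's reaction run forwards and the ethyl member's run backwards.

Putting B3LYP-D3(BJ)/def2-TZVP in place of B3LYP-D3(BJ)/def2-SVP shifts the ethyl member's reaction energy by +7.4 kcal/mol and the allyl member's by +7.9 kcal/mol; the difference reads -1.7 kcal/mol at B3LYP-D3(BJ)/def2-SVP and -1.2 kcal/mol at B3LYP-D3(BJ)/def2-TZVP and so changes by 0.5 kcal/mol.

The count for this class covers 286 pairs built from 353 reactions: one reaction energy shifts by 7.1 kcal/mol and a pair's difference by 0.6 kcal/mol (median sizes); in eight pairs out of ten the difference changes by 1.1 kcal/mol at most; a lower member can be named at B3LYP-D3(BJ)/def2-SVP in 195 pairs: at B3LYP-D3(BJ)/def2-TZVP the same member is lower in 176, the other in none, and the call is too close in 19; this pair was itself counted.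

If the pair is a new one of this class, the difference at B3LYP-D3(BJ)/def2-SVP is kept as the estimate at B3LYP-D3(BJ)/def2-TZVP, with 1.1 kcal/mol either way covering eight cases out of ten; the lower member stays the lower in 176 of 195 pairs that can be ranked; single reaction energies are shifted at least twice as much, 7.1 kcal/mol against 0.6 kcal/mol in the median; what is measured is the change of level, not the error of either level.

In this pair the difference changes by 0.5 kcal/mol, within the rule's 1.1 kcal/mol; and the allyl member keeps the lower reaction energy from B3LYP-D3(BJ)/def2-SVP to B3LYP-D3(BJ)/def2-TZVP.

How often such an estimate holds was counted on some computed cases of the class; for further cases it may hold less often.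

On the same geometries the more reliable ωB97M-V/def2-TZVP gives reaction energies of -37.3 kcal/mol for the ethyl member and -38.8 kcal/mol for the allyl member.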